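I start with what sits on the reacting atoms. The diene is `[CH2:2]=[CH:5][C:3](=[CH2:8])OC(C)=O`. Its inner carbon C3 carries the ester oxygen of an acetate group; C5 is a plain methine, and C2 and C8 are methylene ends. The other molecule is `[CH2:4]=[C:1](Br)C=O`. Its C1 carries a bromine and an aldehyde group; C4 is a bare methylene. C2-C1 forms and C8-C4 forms, so a six-membered carbon ring closes, giving `CC(=O)O[C:3]1=[CH:5][CH2:2][C@:1](Br)(C=O)[CH2:4][CH2:8]1`. C5-C3 rises to a double bond. C2-C5, C3-C8 and C1-C4 each drop to a single bond. The transition state is endo, with the diene s-cis.

Now, how high is the climb? The forecaster reasoned that the ester oxygen feeds electron density into the diene. It reasoned that the aldehyde pulls density out of the alkene, and that the bromine adds a mild pull of its own. Such a push-pull pairing should bring the barrier below that of an unsubstituted pair. For the reaction energy, the forecaster argued that trading two pi bonds for two sigma bonds should give the usual driving force. It expected the quaternary carbon in the product to take something away from that.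

I fix the convention before any energy: barriers are counted from the separated molecules; unless something else is named they are given in electronic energy, in the gas phase, at ωB97M-V/def2-TZVP//B3LYP-D3(BJ)/def2-SVP. For this saddle point the calculation gives a barrier of 13.6 kcal/mol in electronic energy above the separated molecules at ωB97M-V/def2-TZVP//B3LYP-D3(BJ)/def2-SVP in the gas phase. On the barrier, the blind forecast of 14.0 kcal/mol for the barrier in electronic energy above the separated molecules at ωB97M-V/def2-TZVP//B3LYP-D3(BJ)/def2-SVP in the gas phase lies 0.4 kcal/mol over the calculated value and counts as a hit. The blind forecast of -37.0 kcal/mol for the reaction energy in electronic energy between the separate, relaxed molecules of the two sides at ωB97M-V/def2-TZVP//B3LYP-D3(BJ)/def2-SVP in the gas phase lies 14.5 kcal/mol over the calculated value.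

That was the bare electronic energy. I go through the kinds of energy one by one. With zero-point energy I get a barrier of 15.2 kcal/mol in electronic energy with zero-point energy above the separated molecules at ωB97M-V/def2-TZVP//B3LYP-D3(BJ)/def2-SVP in the gas phase. The enthalpy version is a barrier of 14.7 kcal/mol in enthalpy above the separated molecules at ωB97M-V/def2-TZVP//B3LYP-D3(BJ)/def2-SVP in the gas phase. The harmonic free energy comes out as a barrier of 29.2 kcal/mol in free energy (harmonic, 1 atm) above the separated molecules at ωB97M-V/def2-TZVP//B3LYP-D3(BJ)/def2-SVP in the gas phase.

Next, the soft vibrations. In Grimme's treatment each vibration's entropy is placed between that of a harmonic oscillator and that of a free rotor, closer to the rotor the softer the vibration, while zero-point energy and enthalpy stay harmonic. Treated this way, the same saddle point has a barrier of 29.6 kcal/mol in free energy (low modes after Grimme, 1 atm) above the separated molecules at ωB97M-V/def2-TZVP//B3LYP-D3(BJ)/def2-SVP in the gas phase.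

Then the standard state. I change it and keep the harmonic modes, and find a barrier of 27.3 kcal/mol in free energy (harmonic, 1 M) above the separated molecules at ωB97M-V/def2-TZVP//B3LYP-D3(BJ)/def2-SVP in the gas phase.

Last question: from where do I count? The two molecules form a complex ahead of the saddle point. Counting from it, I have a barrier of 18.6 kcal/mol in electronic energy above the complex of the two partners at ωB97M-V/def2-TZVP//B3LYP-D3(BJ)/def2-SVP in the gas phase. The free-energy counterpart from that zero is a barrier of 21.4 kcal/mol in free energy (harmonic, 1 M) above the complex of the two partners at ωB97M-V/def2-TZVP//B3LYP-D3(BJ)/def2-SVP in the gas phase.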